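`Cl[C:3]#[N+:8][N-:2]c1ccccc1.COC(OC)[C:7]#[CH:5]>>COC(OC)[c:7]1[c:3](Cl)[n:8][n:2](-c2ccccc2)[cH:5]1`

`Cl[C:3]#[N+:8][N-:2]c1ccccc1.Fc1ccccc1[C:7]#[CH:5]>>Fc1ccccc1-[c:7]1[c:3](Cl)[n:8][n:2](-c2ccccc2)[cH:5]1`

Read from left to right, both reactions drawn here are of one class: each is a 1,3-dipolar cycloaddition of a nitrile imine to an alkyne.

The single change between the two structures stands on C7 of the alkyne: the dimethoxymethyl member has a dimethoxymethyl group there, and the 2-fluorophenyl member has a 2-fluorophenyl group. In the dimethoxymethyl member, C7 is bonded to a carbon that bears two methoxy groups and one hydrogen. In the 2-fluorophenyl member, C7 is bonded to a benzene ring, and the fluorine stands on the ring carbon adjacent to the one attached to C7. Each alkyne is terminal: C5 is the end that bears hydrogen, and a triple bond joins it to C7. The partner in both members is the same nitrile imine, a chain of the three atoms C3, N8 and N2. C3 bears a chlorine atom and is drawn with a triple bond to the positively charged N8; N8 is bonded to the negatively charged N2, which bears a phenyl ring. In both members two bonds form, C3-C7 and N2-C5, and no bond is drawn as breaking. C3-N8 and C7-C5, triple bonds in the reactants, become bonds of the new ring. The changed group sits on an atom that gains a bond. Each product is a pyrazole, a ring of five atoms running C3, N8, N2, C5, C7, in which C3 keeps the chlorine, N2 the phenyl ring, C5 its hydrogen and C7 the group that differs.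

One set of geometries, from B3LYP-D3(BJ)/def2-SVP, serves both levels; a gap is called only where it is larger than 1.0 kcal/mol; the kind of energy and the medium stay the same throughout: electronic energy, in the gas phase; both members' barriers are counted from the separated molecules. The barriers at M06-2X/def2-TZVP are 5.0 kcal/mol for the dimethoxymethyl member and 7.2 kcal/mol for the 2-fluorophenyl member; between the two lies a gap of 2.2 kcal/mol, the dimethoxymethyl member being the lower. At ωB97M-V/def2-TZVP the barrier is 3.6 kcal/mol for the dimethoxymethyl member and 5.1 kcal/mol for the 2-fluorophenyl member: the dimethoxymethyl member has the lower barrier, by 1.5 kcal/mol. Between M06-2X/def2-TZVP and ωB97M-V/def2-TZVP the two barriers move by -1.4 kcal/mol (the dimethoxymethyl member) and -2.1 kcal/mol (the 2-fluorophenyl member); with its sign, as the 2-fluorophenyl member's barrier less the dimethoxymethyl member's, the gap reads +2.2 kcal/mol and then +1.5 kcal/mol: a move of 0.7 kcal/mol. Across 97 counted pairs of 120 reactions in this class, the sizes of the moves have these medians: 1.6 kcal/mol for a barrier, 0.2 kcal/mol for a gap; for eight of ten gaps the move is 0.6 kcal/mol or less; the order that is called at M06-2X/def2-TZVP, in 60 pairs, stands at ωB97M-V/def2-TZVP in 56, is turned round in none and is too close to call in 4; the count takes in this pair too. For a further pair of this class, the gap at ωB97M-V/def2-TZVP is estimated as the gap at M06-2X/def2-TZVP, plus or minus 0.6 kcal/mol in eight cases of ten; a barrier by itself moves by 1.6 kcal/mol in the median, at least twice as far as a gap (0.2 kcal/mol); the 0.6 kcal/mol comes from the spread of the gaps' moves and says nothing of the error of either level. For this pair the gap's move is 0.7 kcal/mol: beyond the 0.6 kcal/mol that covers eight cases of ten; and the order stands: the lower barrier is the dimethoxymethyl member's at M06-2X/def2-TZVP and at ωB97M-V/def2-TZVP.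

How often such an estimate holds was counted on some computed cases of the class; for further cases it may hold less often.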